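On the left of `CCOC(=O)[N-:5]/[N+:4](C)=[N:1]/C.[CH:9]#[CH:3]>>CCOC(=O)[N:5]1[N:4](C)[N:1](C)[CH:9]=[CH:3]1` stand two molecules. In the azimine, three nitrogen atoms form a chain, N5, N4 and N1 in that order. N5, one end of the chain, bears the ethyl ester group, attached through its carbonyl carbon, and the formal negative charge. N4, the middle atom, bears a methyl group and the formal positive charge. N1, the other end of the chain, bears the second methyl group and is joined to N4 by a double bond. The alkyne consists of C9 and C3, joined by a triple bond, with one hydrogen on each. On the right-hand side every atom of the two molecules is still present, and the formal charges are gone. The step drawn here, read from left to right, is a 1,3-dipolar cycloaddition of an azimine to an alkyne.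

The product is a five-membered ring. Its atoms run N5, N4, N1, C9, C3 around the ring, and the ester group stays on N5. N1 is now joined to C9 and N5 to C3, so two bonds form: N1-C9 and N5-C3. N1-N4 drops to a single bond. C9-C3 is a triple bond on the left and a double bond on the right. What the drawing leaves open is the path between the two sides.

Charges are IAO charges and bond orders are Wiberg bond orders in the IAO basis. The level is B3LYP-D3(BJ)/def2-SVP in the gas phase and the energies are given in electronic energy, unless something else is named; a barrier is counted from the complex of the two partners.

Where on the path does the transition state lie? The transition state lies at 42% of the stretch of the path in which the bonds change. Judged by how far the bond changes have come, the transition state is early. The bonds to look at there are N1-C9 and N5-C3: 42% into the stretch of the path in which the bonds change, the electronic energy at B3LYP-D3(BJ)/def2-SVP in the gas phase stands at 13.7 kcal/mol above the complex of the two partners; N1-C9 is 2.17 Å long (bond order 0.33), N5-C3 is 2.11 Å long (0.32). How high is the climb to this saddle point? It comes out as a barrier of 13.7 kcal/mol in electronic energy above the complex of the two partners at B3LYP-D3(BJ)/def2-SVP in the gas phase. Beside it stands a barrier of 18.5 kcal/mol in electronic energy above the complex of the two partners at ωB97M-V/def2-TZVP//B3LYP-D3(BJ)/def2-SVP in the gas phase.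

In how many stages does the path run? The path runs in one stage. Do N5-C3 and N1-C9 change together or one after the other? At the transition state, N5-C3 and N1-C9 are about equally far along. Along the path, N1-C9 reaches half of its change at 58% of the stretch of the path in which the bonds change, and N5-C3 reaches half of its change at 56% of that stretch.

Attention stays on N1-C9 and N5-C3: 73% into the stretch of the path in which the bonds change, the electronic energy at B3LYP-D3(BJ)/def2-SVP in the gas phase stands at 4.0 kcal/mol below the complex of the two partners; N1-C9 is 1.82 Å long (bond order 0.77), N5-C3 is 1.77 Å long (0.75). The point at 73% of that stretch is not the path's end: its energy stands 48.2 kcal/mol above the minimum at the product end of the path. The calculation gives a reaction energy of -52.2 kcal/mol in electronic energy between the minima at the two ends of the path at B3LYP-D3(BJ)/def2-SVP in the gas phase.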